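The bonds to make and to change carry their atom labels in this reaction: `COc1ccc([CH:9]=[N+:2]=[N-:5])cc1.CS[CH:4]=[CH2:6]>>COc1ccc([C@@H:9]2[N:2]=[N:5][CH2:6][C@H:4]2SC)cc1`. The step drawn here, read from left to right, is a 1,3-dipolar cycloaddition of a diazo compound to an alkene. Two bonds have to be made, C9-C4 and N5-C6. C9-N2 drops to a single bond, and C4-C6 drops to a single bond as well. No bond is lost outright: every atom stays joined to the neighbours it starts with.

The diazo compound carries a chain of three atoms: C9, N2 and N5. C9 bears one hydrogen and a benzene ring, and that ring has a methoxy group on the position opposite C9. N2 stands in the middle of the chain and is drawn with a formal plus charge; N5 stands at the end and is drawn with a formal minus charge. The alkene is methyl vinyl sulfide. C4 bears one hydrogen and the sulfur of the methylthio group, and C6 is the methylene end, with two hydrogens.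

The carbon end of the chain, C9, joins C4, the alkene carbon with the sulfur on it. The nitrogen end, N5, joins C6. N2 and N5 are drawn joined by a double bond on each side of the arrow. The product has a new ring of five atoms, running C9, N2, N5, C6, C4, and the two formal charges are gone. C9 now bears the benzene ring and one hydrogen, C4 the methylthio group and one hydrogen, and each of these two carbons is drawn as a stereocentre.

Gas phase, electronic energies, barriers from the separated molecules; the geometries come from B3LYP-D3(BJ)/def2-SVP. This step's barrier reads 14.1 kcal/mol at B3LYP-D3(BJ)/def2-SVP and 16.7 kcal/mol at B3LYP-D3(BJ)/def2-TZVP, a move by +2.6 kcal/mol. The 633 steps of its class computed alike show +2.9 kcal/mol in the median for that change, eight of ten between +2.1 kcal/mol and +4.3 kcal/mol: this step lies inside that span. The barrier at B3LYP-D3(BJ)/def2-SVP with the class's median added came within 1.4 kcal/mol of the barrier at B3LYP-D3(BJ)/def2-TZVP in eight of ten or more of these steps: allow for as much on a next step of the class. For this step the sum is 17.0 kcal/mol and the barrier at B3LYP-D3(BJ)/def2-TZVP 16.7 kcal/mol: 0.3 kcal/mol apart, within the allowance.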